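`FC(Sc1cc[c:4]([C:3]([NH:1][c:2]2c(ncc[n:6]2)C(O)=O)=[O:7])cc1)(F)F`

On one side of the moving bond stand the carbonyl oxygen O7 and the benzene ring attached at C4, which carries a trifluoromethylthio group at its para position. On the other side stand H1 and the pyrazine ring attached at C2, where ring nitrogen N6 lies on one flank and the ring carbon holding a carboxylic acid lies on the other. The molecule is `FC(Sc1cc[c:4]([C:3]([NH:1][c:2]2c(ncc[n:6]2)C(O)=O)=[O:7])cc1)(F)F`. The bond that turns is C3-N1.

The motion is a rotation around the bond from carbon to nitrogen in an N-aryl amide. Start and finish carry the same bonds and part only in how the two halves face each other across C3-N1. OrbMol v2 (a neural network potential) gave both geometries and energies.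

The forecaster read the start as the usual trans secondary amide, with C2 on the O7 side and H1 pointing away, and took that form to be nearly planar. H1 seemed able to reach the carbonyl oxygen of the neighbouring carboxylic acid, and the resulting hydrogen-bonded ring was judged to lock the start in a deep minimum, outweighing a little repulsion between O7 and the lone pair of N6. The main cost of turning, the forecaster reasoned, was lost overlap between the N1 lone pair and the carbonyl. The electron-poor pyrazine ring already drew on that lone pair, which weakened the amide resonance and promised some stabilisation at the saddle, while the benzoyl group with its electron-withdrawing sulfur substituent made C3 more demanding yet competed slightly with the nitrogen through its own conjugation. Those effects pointed to a barrier somewhat below that of an ordinary amide, and distorting or losing the hydrogen bond at the saddle was taken to add a little back. At the saddle the forecaster pictured C3-N1 losing its partial double character and stretching, yet staying fairly short with both ends still attached to conjugated groups.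

Gas-phase electronic energy is meant, counted from the starting minimum.

The calculation locates a saddle point 6.9 kcal/mol above the start. The path started from a single starting conformer. The guess of 18.0 kcal/mol for the barrier turned out 11.1 kcal/mol too high. End minus start is 0.8 kcal/mol, too little to call one the lower. The potential imitates ωB97M-V in def2-TZVPD.

Read in order, the torsions trace the passage from one rotamer of the amide to the other. C2 and H1 trade places: C2 is on the side of O7 at the outset, H1 at the finish. At the outset the torsion angle O7-C3-N1-H1 is about 160°, at the top 80°, at the finish about 20°. The torsion O7-C3-N1-C2 is about -5° at the outset, -69° at the top and about -150° at the finish. At the top both groups on N1 lean toward O7, one on each face of the carbonyl plane.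

Bond lengths at the carbonyl carbon complete the picture. At the outset C3-N1 is 1.39 Å, at the top 1.45 Å, at the finish 1.40 Å. The guess for the axis at the saddle point, 1.44 Å, ended up 0.01 Å too short. The angle sum at N1 is 358° at the outset, about 355° at the top and 359° at the finish. N1-C2 turns as well on the way: the twist about N1-C2 (zero when flat) is about 30° at the outset, about 25° at the top and about 10° at the finish. The group joined through C3-C4 turns as well. C3-C4 is 1.49 Å at the top, against 1.50 Å at the outset and 1.50 Å at the finish.

Only one of the two ways over the top was computed.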